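Notes on this one step: `O1[C@@H]2[C@H](OC1)[C@@H]([C@H]([C@H]([C@H]2O)NC(/C(C)=C/c1ccc(c(OC[CH:1]=[CH2:8])[c:4]1)OCc1ccccc1)=O)O)O>>[C@@H]1(O)[C@@H](O)[C@H]([C@@H](O)[C@@H]2OCO[C@H]12)NC(/C(C)=C/c1ccc(c2[c:4]1[C@@H:1](CO2)[CH2:8])OCc1ccccc1)=O`.

C4 is the aryl ring carbon with the open valence, the radical centre as drawn. One of its ring neighbours carries an alkene side chain that bears a methyl group and an amide. The other neighbour carries the oxygen of the allyl ether, and the benzyl ether oxygen sits on the next ring carbon along. C1 is the inner alkene carbon of the allyl group, one methylene away from the allyl ether oxygen, and C8 is its terminal carbon. The link between C4 and C1 runs through three atoms: the ring carbon, the oxygen and the methylene.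

The drawing shows an attack of an aryl radical on an allyl group that makes a five-membered ring.

Comparing the two drawings, C1-C4 is a new bond and C8-C1 falls to a single bond. The product carries its radical on C8, and no bond breaks as drawn.

How far apart are C1 and C4 in the transition structure? Does C8-C1 there look like the alkene bond of the reactant or the single bond of the product?

The transition state has C1-C4 at 2.29 Å at the transition state and a C8-C1 distance of 1.34 Å in the transition structure. The optimised reactant has a C8-C1 length of 1.32 Å at the reactant end of the path. The product has a C1-C4 distance of 1.52 Å at the product end and a C8-C1 distance of 1.48 Å in the path's last minimum.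

How high does the barrier lie, and where does the step finish? For the energies, the measure is gas-phase free energy (298 K and 1 atm, low modes after Grimme), from the minimum at the start of the path. The source of both energies and geometries is a neural network potential named OrbMol v2. This ring closure has a barrier of 4.5 kcal/mol. The step comes out with a reaction energy of -31.6 kcal/mol between the path's two minima. The barrier belongs to a single starting conformer. The potential imitates ωB97M-V/def2-TZVPD.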